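Which bonds change in `O=[C:7]1[CH2:1][C:2](c2ncco2)=[C:3](C(F)(F)F)[CH2:9][O:6]1>>O=[C:7]=[O:6].FC(F)(F)[C:3]([C:2](c1ncco1)=[CH2:1])=[CH2:9]`, and how high is the barrier?

Start with the ring on the left and walk round it. It is a six-membered ring of five carbons and one oxygen: C7, C1, C2, C3, C9 and O6. C7 is a carbonyl carbon, bonded to its outer oxygen and to the ring oxygen O6, so the ring holds an ester group. Next to C7 stands C1, a methylene group, which links to C2. C2 carries the oxazole ring, attached through the carbon between that ring's nitrogen and oxygen. C2 is doubly bonded to C3, and C3 carries the trifluoromethyl group. C9, a second methylene group, joins C3 to O6, and that closes the ring.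

Now look at the right-hand side. Carbon dioxide, `O=[C:7]=[O:6]`, holds C7, O6 and the outer oxygen. The rest is the diene `[CH2:1]=[C:2]([C:3](=[CH2:9])C(F)(F)F)c1ncco1`, with C1 and C9 as its two methylene ends, the oxazole ring still on C2 and the trifluoromethyl group still on C3.

So count what must change. Two bonds of the ring break: C1-C7 and C9-O6. C1-C2 rises to a double bond, and C3-C9 rises to a double bond too. O6-C7 also rises to a double bond, which gives carbon dioxide its second double bond. C2-C3 drops to a single bond. Every one of the six ring atoms has a bond that changes, and the ring is gone on the right-hand side. No bond inside the oxazole ring or the trifluoromethyl group appears among these changes.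

That leaves the height of the barrier.

Each number in a solvent rests on single points at the gas-phase geometries, in electronic energy at B3LYP-D3(BJ)/def2-SVP, and is set against the gas phase; the barrier is counted from the minimum at the reactant end of the path; up to 0.5 kcal/mol counts as about the same.

For this step the calculation finds a barrier of 40.9 kcal/mol in the gas phase.

For acetonitrile, the conductor-like model lowers the barrier by 2.2 kcal/mol; SMD lowers it by 1.4 kcal/mol.

For toluene, the conductor-like model lowers the barrier by 1.0 kcal/mol; SMD lowers it by 0.3 kcal/mol: the second counts as about the same as in the gas phase.

Acetonitrile leaves the barrier 1.2 kcal/mol below where toluene leaves it, both in the conductor-like model.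

Charges are IAO charges.

The labelled atoms are C1, C2, C3, C9, O6 and C7, the atoms of the drawn ring: C1-C7 and C9-O6 break, C1-C2, C3-C9 and O6-C7 each rise to a double bond, and C2-C3 drops to a single bond.

The labelled atoms bear 0.23 e more charge, whatever its sign, at the transition state than at the reactant end of the path.

In every 100 steps computed alike whose labelled atoms bear over 0.10 e more charge, signs aside, at the transition state, acetonitrile in the conductor-like model lowers the barrier in 64, raises it in 15 and leaves it about the same in 21: this step belongs to the 64 with the lower barrier; in SMD acetonitrile lowers this step's barrier.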